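What could the forecaster see, and what stayed hidden from it? It saw the structures and the bonds that change, along with the level and the medium. It saw no number of the calculation: no energy, no length, no charge.

The reaction as drawn is `C[C:7](=[O:9])/[CH:3]=[CH:4]/C(F)(F)F.CN(C)[CH:5]=[CH2:1]>>CN(C)[C@@H:5]1[O:9][C:7](C)=[CH:3][C@@H:4](C(F)(F)F)[CH2:1]1`. As drawn, from left to right, this step is a hetero-Diels-Alder reaction of a heterodiene with an alkene. Partner A is `C[C:7](=[O:9])/[CH:3]=[CH:4]/C(F)(F)F`, which bears C3, C4, C7 and O9, and partner B is `[CH2:1]=[CH:5]N(C)C`, which bears C1 and C5.

What do the structures show? C4 carries the trifluoromethyl group, and C7 carries a methyl group and the oxygen O9. C5 carries the dimethylamino group, and C1 is a methylene end. Two bonds form, C4-C1 and O9-C5, and a ring of six atoms closes. C7-O9, C4-C3 and C1-C5 each drop to a single bond, and C3-C7 rises to a double bond.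

What should happen at the saddle point? The forecaster reasoned that the trifluoromethyl group would lower the empty orbital of partner A. It reasoned that the dimethylamino group would raise the filled orbital of partner B and concentrate it on C1. The forecaster concluded that C1 should pair with C4, and that C5 should be left to bond with O9. The forecaster expected C4-C1 to be the shorter of the two forming bonds, while O9-C5 should stay the longer. It argued that the pairing of a donating amine with a withdrawing group should ease the barrier. The forecaster reasoned that a strongly exothermic and polar reaction should have an early transition state.

How far apart do the reacting atoms stand? The calculation locates a transition state with a single imaginary frequency of 377i cm-1, its reacting atoms in a ring of six atoms, exo in shape. The optimised structure has C4-C1 measuring 2.02 Å at the transition state. The forecast of 2.05 Å for C4-C1 turned out 0.03 Å too long, which counts as a hit. The other forming bond comes out with O9-C5 measuring 2.60 Å. The forecast of 2.75 Å for O9-C5 turned out 0.15 Å too long, which counts as a hit. The finished ring has C4-C1 measuring 1.54 Å at the product end of the path and O9-C5 measuring 1.46 Å. In the motion across the saddle, C4-C1 makes up 93% of the stretching of the two forming bonds in the imaginary mode, and O9-C5 makes up 7% of the stretching of the two forming bonds in the imaginary mode.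

Which pair of orbitals meets across the step? The computed orbitals include the HOMO of partner B at -5.3 eV at B3LYP-D3(BJ)/def2-SVP and the LUMO of partner A at -2.4 eV at B3LYP-D3(BJ)/def2-SVP. The gap from the HOMO of partner A to the LUMO of partner B at B3LYP-D3(BJ)/def2-SVP, 8.5 eV, is larger than the gap from the HOMO of partner B to the LUMO of partner A at B3LYP-D3(BJ)/def2-SVP, 2.9 eV.

Where does the charge go? The bond orders are of Wiberg's kind, in the IAO basis and the charges are IAO charges, at B3LYP-D3(BJ)/def2-SVP. Partner B has given up 0.40 e of charge at the transition state, and partner A has taken up 0.40 e of charge at the transition state. The oxygen O9 starts with a charge of -0.41 e on O9 at the reactant end of the path and reaches a charge of -0.54 e on O9 at the transition state.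

What does it cost the partners to take up this geometry? What follows is electronic energy at M06-2X/def2-TZVP on geometries from B3LYP-D3(BJ)/def2-SVP in the gas phase, with each barrier counted from the separated molecules, wherever nothing else is named. The first cost is 18.3 kcal/mol of electronic energy to distort partner A into its transition-state shape at B3LYP-D3(BJ)/def2-SVP in the gas phase. The second is 8.4 kcal/mol of electronic energy to distort partner B into its transition-state shape at B3LYP-D3(BJ)/def2-SVP in the gas phase. Against these costs stands an electronic interaction energy of -23.0 kcal/mol between the two distorted partners at the transition state at B3LYP-D3(BJ)/def2-SVP in the gas phase.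

How high is the climb? Across the whole step the calculation yields a reaction energy of -35.0 kcal/mol between the separate, relaxed molecules of the two sides, in electronic energy at M06-2X/def2-TZVP//B3LYP-D3(BJ)/def2-SVP in the gas phase. For the climb itself there are two figures. The first is a barrier that comes to 3.8 kcal/mol above the separated molecules, in electronic energy at B3LYP-D3(BJ)/def2-SVP in the gas phase. The second is a barrier that comes to 10.0 kcal/mol above the separated molecules, in electronic energy at M06-2X/def2-TZVP//B3LYP-D3(BJ)/def2-SVP in the gas phase. The blind forecast of 9.0 kcal/mol for the barrier in electronic energy above the separated molecules at M06-2X/def2-TZVP//B3LYP-D3(BJ)/def2-SVP in the gas phase turned out 1.0 kcal/mol too low, which counts as a hit.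

How far along the path does the transition state lie? The path runs in one stage. The forming bonds stand at a C4-C1 bond order of 0.49 at the transition state and an O9-C5 bond order of 0.09. Within partner A, the structure has a C3-C7 bond order of 1.28, a C4-C3 bond order of 1.37 and a C7-O9 bond order of 1.57. Within partner B, it has a C1-C5 bond order of 1.35. C4-C1 has made 50% of its change in bond order, and O9-C5 has made 11% of its change in bond order. On average the two forming bonds stand at 30% of their change in bond order. The blind forecast that the transition state would be early holds: the transition state is early.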